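Read the groups off the step as drawn: `[O:4]([C:1](=[O:2])C)[C@H:6]1C[C@@H](O[C@@H:9]1C(NC)=O)n1c2ncnc(NC)c2nc1>>c1(NC)ncnc2c1ncn2[C@@H]1O[C:9](C(NC)=O)=[CH:6]C1.[C:1]([OH:2])(=[O:4])C`. The drawn reactant holds a five-membered ring with one oxygen atom. C9 and C6 are neighbours in this ring. C9 carries H9, the ring oxygen and a methylamide group. C6 carries the acetate through O4, and its other ring neighbour is a methylene group. In the acetate, C1 stands between O4 and the carbonyl oxygen O2. The bicyclic base sits on the other ring carbon bonded to the ring oxygen.

What has to change between the two sides? C9-H9 breaks, C6-O4 breaks and O2-H9 forms. H9 sits on C9 in the reactant and on O2 in the acetic acid. C9-C6 becomes double in the ring of the product. In the acetate part, C1-O2 turns into a single bond and O4-C1 rises to a double bond. The drawing shows a loss of acetic acid from an acetate.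

How long are the bonds to H9 in the transition structure, and how long is the bond between C6 and O4? The reactant has C6-O4 of length 1.44 Å in the path's first minimum and C9-H9 measuring 1.09 Å at the reactant end. The saddle point shows lengths of 1.17 Å for O2-H9 and 1.90 Å for C6-O4 and 1.44 Å for C9-H9. The acetic acid has O2-H9 measuring 0.99 Å at the path's product end.

The Wiberg bond orders are those of GFN2-xTB. What do the bond orders say about each of these bonds at the transition state? Around H9, the saddle point shows a C9-H9 bond order of 0.32 at the transition state and an O2-H9 bond order of 0.51. At C6, the computed structure shows a C6-O4 bond order of 0.39. The acetate part carries an O4-C1 bond order of 1.49 and a C1-O2 bond order of 1.39. In the ring, the calculation yields a C9-C6 bond order of 1.30.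

How high does the barrier lie, and where does the step come out?

Both energies and geometries were taken from OrbMol v2, a neural network potential. The potential was trained to match ωB97M-V/def2-TZVPD. A small network taught on like steps at the potential's target DFT level corrected each electronic energy. Numbers mean gas-phase free energy (298 K, 1 atm, Grimme's treatment of low modes), measured from the minimum at the start of the path. The climb comes out as a 41.6 kcal/mol barrier. For the balance of the step, the computed value is a 0.6 kcal/mol reaction energy between the two end minima, where the products remain together as one complex. The path was traced from a single initial conformer. The drawing leaves out a hydrogen bond from the former H9 to a carbonyl oxygen, present at the end. The thermal terms stem from the uncorrected potential.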